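`C[CH:2]=[C:9]=O.CO[CH:7]=[C:5]=O`

A methyl group on C2 and a methoxy group on C7 are the substituents at the reacting atoms in `C[CH:2]=[C:9]=O.CO[CH:7]=[C:5]=O>>CO[C@@H:7]1[C:9](=O)[C@@H:2](C)[C:5]1=O`, and each of these two carbons also carries one hydrogen. As drawn, from left to right, this step is a [2+2] cycloaddition of two ketenes to a cyclobutane-1,3-dione. The molecule `C[CH:2]=[C:9]=O` is methylketene: C2 bears the methyl group and a hydrogen and is doubly bonded to C9, and C9 is also doubly bonded to its oxygen and bears no further substituent. The molecule `CO[CH:7]=[C:5]=O` is methoxyketene, built the same way: C7 bears a hydrogen and the methoxy group, attached through its oxygen, and is doubly bonded to C5, which is also doubly bonded to its own oxygen. Each molecule therefore brings one substituted end carbon and one carbonyl carbon. The labels pair these crosswise, the substituted carbon of each molecule with the carbonyl carbon of the other. C2-C5 is a new bond, joining the methyl-bearing carbon to the carbonyl carbon of methoxyketene. C9-C7 is the other new bond, joining the carbonyl carbon of methylketene to the methoxy-bearing carbon. Within each ketene the carbon-carbon double bond gives way: C2-C9 drops to a single bond, and C7-C5 drops to a single bond. The carbon-oxygen double bonds at C9 and C5 stand on both sides of the arrow. In `CO[C@@H:7]1[C:9](=O)[C@@H:2](C)[C:5]1=O` the new feature is a four-membered ring of C7, C9, C2 and C5, in which the two carbonyl carbons alternate with the two substituted carbons, and C2 and C7 are now stereocentres as drawn. Both barriers count from the separated molecules, at B3LYP-D3(BJ)/def2-SVP in the gas phase, with geometries and harmonic frequencies of that level; in this class two molecules meet at the saddle point. Zero-point energy is what a molecule's vibrations keep at absolute zero; a barrier takes in its change from starting point to saddle point. 5.2 kcal/mol in electronic energy, 6.9 kcal/mol with zero-point energy: a correction of +1.7 kcal/mol. 99 reactions of the class are counted: their median correction is +1.2 kcal/mol, and four of five run from +0.7 kcal/mol to +1.7 kcal/mol. Adding 1.2 kcal/mol to the electronic barrier of each of these reactions gave the one with zero-point energy to within 0.5 kcal/mol in at least four cases in five: the margin to keep. This reaction's own sum, 6.4 kcal/mol, misses the computed 6.9 kcal/mol by 0.5 kcal/mol: inside the margin.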